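`C/[CH:2]=[C:8](\C)[NH:9][CH:1]=O`

Two bonds carry this step: C1-C2 forms and N9-C1 breaks. The whole change reads `C/[CH:2]=[C:8](\C)[NH:9][CH:1]=O>>[H]/[N:9]=[C:8](/C)[CH:2](C)[CH:1]=O`. In the reactant `C/[CH:2]=[C:8](\C)[NH:9][CH:1]=O` the formyl carbon C1 hangs on the nitrogen N9, which also bears a hydrogen. N9 is bonded to C8, and C8 is double-bonded to C2. C8 and C2 each bear a methyl group. In the product `[H]/[N:9]=[C:8](/C)[CH:2](C)[CH:1]=O` the formyl group stands on C2. Alongside that shift, N9-C8 rises to a double bond. C8-C2 drops to a single bond.

C1, N9, C8 and C2 are the reacting atoms, so the formyl carbon has to bridge both ends of a three-atom unit, and the transition state holds a ring of four atoms. How long are the two bonds to C1 in that ring? The calculation gives 2.10 Å for C1-C2 and 1.97 Å for N9-C1 at the transition state.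

Distances alone do not say how much bonding is left or already there. For that, charges are IAO charges and bond orders are Wiberg bond orders in the IAO basis, at B3LYP-D3(BJ)/def2-SVP on the data set's geometries. The calculation finds C1-C2 with a bond order of 0.36 at the transition state and N9-C1 with a bond order of 0.41. Which of the two has made the greater share of its change? On that point, at the transition state, C1-C2 is less advanced than N9-C1. In shares, C1-C2 stands at 36% of its change in bond order at the transition state, and N9-C1 stands at 68% of its change in bond order. What about the backbone that the formyl group spans? There the calculation gives N9-C8 with a bond order of 1.24 and C8-C2 with a bond order of 1.30.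

Does the saddle point look like the reactant or like the product? According to the calculation, the two forming and breaking bonds have made 52% of their change in bond order on average at the transition state, and this is a central transition state.

How is the charge spread while C1 hangs between its two partners? The calculation puts 0.28 e on C1 at the transition state, -0.50 e on N9 and -0.19 e on C2.

Now the cost of holding a formyl group in a four-membered ring. For the energies, the level is B3LYP-D3/TZVP in the gas phase and the energies are given in electronic energy, unless something else is named; a barrier is counted from the reactant as the data set optimised it on its own. The energies are the RGD1 data set's own, at B3LYP-D3/TZVP; the set assigned the saddle point to this reaction with a trained classifier and reports no path followed from it at a DFT level; bond orders and charges are ours, at B3LYP-D3(BJ)/def2-SVP on the data set's geometries. How high is the climb? The calculation gives a barrier of 66.3 kcal/mol in electronic energy at B3LYP-D3/TZVP in the gas phase (above the reactant as the data set optimised it on its own). How do the two sides compare? The calculation gives a reaction energy of 9.3 kcal/mol in electronic energy at B3LYP-D3/TZVP in the gas phase (between the molecules of the two sides, each as the data set optimised it on its own). And the way back, with the formyl group returning to nitrogen? For that direction the calculation gives a reverse barrier of 57.0 kcal/mol in electronic energy at B3LYP-D3/TZVP in the gas phase (above the product as the data set optimised it on its own).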